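`C[Si:8](C)(C)[CH2:6][C:5](C1CC1)=[O:1]>>C[Si:8](C)(C)[O:1][C:5](C1CC1)=[CH2:6]`

`C[Si:8](C)(C)[CH2:6][C:5](c1ccccc1Cl)=[O:1]>>C[Si:8](C)(C)[O:1][C:5](c1ccccc1Cl)=[CH2:6]`

The two reactions shown share their class: either one, taken from left to right as drawn, is a 1,3-shift of a silyl group from carbon to oxygen.

The single change between the two structures is the group on C5: the cyclopropyl member has a three-membered carbon ring there, and the 2-chlorophenyl member has a benzene ring with chlorine on the ring carbon next to the point of attachment. On the left-hand side of each reaction stands a ketone: C5 is double-bonded to O1 and single-bonded to C6, a methylene carbon that carries the trimethylsilyl group through Si8. On the right-hand side stands a silyl enol ether: Si8 is bonded to O1, and C6 is a methylene end double-bonded to C5. Note to self: the bond changes are the same in both members. The right-hand side has the new Si8-O1 bond. The Si8-C6 bond is lost. The C5-O1 bond drops to a single bond, and the C6-C5 bond rises to a double bond. Now the position of the changed group: on both sides of both reactions it is attached directly to C5, an atom whose bonds change. Si8 is two bonds away from C5, through C6 on the left-hand side and through O1 on the right-hand side.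

A reaction energy is, for both members, the difference between the reactant and the product, each at its lowest located minimum, left-hand side subtracted from right-hand side; the reaction energies compared come from the single level B3LYP-D3(BJ)/def2-SVP, for the gas phase; lower means more negative or less positive, and a lower member is named only where the two differ by more than 1.0 kcal/mol; the same structures, optimised at B3LYP-D3(BJ)/def2-SVP, are used for both kinds of energy, and the harmonic frequencies come from that level; the conditions behind a free energy are an ideal gas at 1 atm for each molecule, and 298.15 K.

The cyclopropyl member has a reaction energy of -5.8 kcal/mol in electronic energy, the 2-chlorophenyl member one of -8.0 kcal/mol: the 2-chlorophenyl member is lower in reaction energy by 2.2 kcal/mol.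

Taken in free energy, the reaction energy is -6.1 kcal/mol in the cyclopropyl member's case and -7.9 kcal/mol in the 2-chlorophenyl member's; the 2-chlorophenyl member's reaction energy is the lower of the two, by 1.8 kcal/mol.

Subtracting the cyclopropyl member's reaction energy from the 2-chlorophenyl member's gives the energy of a formal exchange: the 2-chlorophenyl member's reaction forwards, the cyclopropyl member's backwards.

As the kind of energy changes, the cyclopropyl member's reaction energy shifts by -0.3 kcal/mol, the 2-chlorophenyl member's by +0.1 kcal/mol; that takes the difference from -2.2 kcal/mol to -1.8 kcal/mol: a change of 0.4 kcal/mol.

In this class, where 196 pairs of 185 reactions are counted, 0.6 kcal/mol is the median size of a difference's change, 0.5 kcal/mol that of a reaction energy's shift; in eight pairs out of ten the change is 1.2 kcal/mol or less; of 145 pairs with a lower member in electronic energy, that member is still the lower in free energy in 136, the other one in none, and the call is too close in 9; this pair was itself counted.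

On a further pair from this class, estimate the difference in free energy by the one in electronic energy; eight times out of ten the two lie within 1.2 kcal/mol; the lower member stays the lower in 136 of 145 pairs that can be ranked; for a single reaction energy the median shift, 0.5 kcal/mol, is not above the 0.6 kcal/mol by which a difference changes; what is measured is the change of the kind of energy, not the error of the harmonic treatment.

Carried over unchanged, this pair's difference would be off by 0.4 kcal/mol, within the 1.2 kcal/mol allowed; in electronic energy as in free energy, the lower reaction energy belongs to the 2-chlorophenyl member.

How often such an estimate holds was counted on some computed cases of the class; for further cases it may hold less often.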